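In `C=C[N:5]=[N+:7]=[N-:1].CC(=O)OCC[C:6]#[CH:2]>>C=C[n:5]1[n:7][n:1][cH:2][c:6]1CCOC(C)=O` a vinyl group sits directly on N5, the substituted end of an azide chain of three nitrogens. N5 is joined to the central N7, which carries the formal positive charge, and N7 is joined to the terminal N1, which carries the formal negative charge and has no substituent. The other molecule is a terminal alkyne with an acetate ester on its side chain. C2 carries only a hydrogen. C6 carries a methylene group, that methylene is joined to a second one, and the second is tied to the ester oxygen. The two molecules join end to end: N5-C6 forms between the substituted nitrogen and the substituted alkyne carbon, and N1-C2 forms between the bare terminal nitrogen and the terminal carbon. No bond breaks outright; C6-C2, a triple bond in the alkyne, becomes a bond of the new ring, as does N7-N1 of the azide chain. The product holds a new five-membered ring of three nitrogens and two carbons. N5 and C6 each bear their substituent on either side of the new bond, and C2 is the ring carbon with the hydrogen.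

Of this reaction's class 52 reactions are computed by us and summarised on a card (the numbers of one class's reactions, counted together); each is, as drawn, a 1,3-dipolar cycloaddition of an azide to an alkyne; all of them pair an azide with a terminal alkyne; the card takes, of each reaction, the path that bonds the substituted carbon of the alkyne to the substituted nitrogen of the azide. Among the card's reactions the group on the azide's nitrogen and the group on the methylene carbon beside a terminal triple bond change; that is all in which they differ as drawn. The setting: electronic energy, ωB97M-V/def2-TZVP//B3LYP-D3(BJ)/def2-SVP, the gas phase; a barrier is measured from the separated molecules. The card's barriers: median 18.0 kcal/mol; eight in ten from 16.4 kcal/mol to 19.3 kcal/mol. For a member left out, the estimate by the others' median lies 1.1 kcal/mol from its calculated barrier on the mean; it comes within two kcal/mol for 88% of the members. Estimated from the other members alone, this reaction's barrier is 18.0 kcal/mol. Computed, this reaction's barrier comes to 18.0 kcal/mol. Among the card's barriers this one lies inside the span that holds eight of ten. Estimate and calculation agree to the tenth, where the card's mean error is 1.1 kcal/mol. At the saddle point, N5-C6: between 2.20 Å and 2.25 Å in eight of ten of the card's reactions, 2.23 Å by the card's estimate, 2.24 Å in the calculation; N1-C2: between 2.10 Å and 2.16 Å in eight of ten of the card's reactions, 2.12 Å by the card's estimate, 2.10 Å in the calculation. N5-C6 is the longer of the two forming bonds in the card's estimate and in the calculation alike.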